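Question: for the step `COc1ccccc1[C:1](=O)[O:3]/[CH:9]=[CH:7]\[C:6](C)=[O:8]>>COc1ccccc1[C:1](=O)[O:8]/[C:6](C)=[CH:7]\[CH:9]=[O:3]`, how far does the barrier differ from level to level when the structures stay those of one level of theory?

O8-C1 has to form and O3-C1 has to break. C1 is the acyl carbon: it carries the benzene ring with its ortho methoxy group, and it keeps its own carbonyl oxygen throughout. On the left, O3 links C1 to C9, C9 is double-bonded to C7, C7 is bonded to C6, and C6 carries a methyl group and the carbonyl oxygen O8. On the right, C1 stands on O8 and C9 is an aldehyde carbon. In the drawn product, C6-C7 rises to a double bond and C9-O3 rises to a double bond, while O8-C6 drops to a single bond and C7-C9 drops to a single bond. Both sides hold the same atoms, so the two molecules are isomers.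

The step drawn here, read from left to right, is a 1,5-shift of an acyl group between the two oxygens of an enol ester of a 1,3-dicarbonyl compound.

The saddle point and the minima on both sides were optimised at B3LYP-D3(BJ)/def2-SVP in the gas phase, and each other level is a single point on those structures. What does each of those levels do to the barrier of this one saddle point? How high does the barrier stand at each of them? And what becomes of the reaction energy?

What follows is electronic energy at B3LYP-D3(BJ)/def2-SVP in the gas phase wherever nothing else is named, with each barrier counted from the reactant at its lowest located minimum.

The shifts come ahead of the barriers. The level B3LYP-D3(BJ)/6-31G(d) keeps the dispersion term of the geometry's own level and exchanges the basis set. Set against B3LYP-D3(BJ)/def2-SVP, B3LYP-D3(BJ)/6-31G(d)//B3LYP-D3(BJ)/def2-SVP moves the barrier, counted from the reactant at its lowest located minimum, by 0.5 kcal/mol, which counts as about the same, both in electronic energy in the gas phase. Then comes B3LYP/6-31G(d), where the basis set stays and the dispersion term leaves the name. Set against B3LYP-D3(BJ)/def2-SVP, B3LYP/6-31G(d)//B3LYP-D3(BJ)/def2-SVP raises the barrier, counted from the reactant at its lowest located minimum, by 2.2 kcal/mol, both in electronic energy in the gas phase. The third level differs in both parts of its name from the geometry's own level. Set against B3LYP-D3(BJ)/def2-SVP, M06-2X/def2-TZVP//B3LYP-D3(BJ)/def2-SVP raises the barrier, counted from the reactant at its lowest located minimum, by 5.3 kcal/mol, both in electronic energy in the gas phase.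

Now the barriers themselves, level by level, in the same order. The starting number for all three shifts is a barrier of 17.1 kcal/mol in electronic energy above the reactant at its lowest located minimum at B3LYP-D3(BJ)/def2-SVP in the gas phase. With the basis set exchanged, the saddle point carries a barrier of 17.6 kcal/mol in electronic energy above the reactant at its lowest located minimum at B3LYP-D3(BJ)/6-31G(d)//B3LYP-D3(BJ)/def2-SVP in the gas phase. Next in line comes a barrier of 19.3 kcal/mol in electronic energy above the reactant at its lowest located minimum at B3LYP/6-31G(d)//B3LYP-D3(BJ)/def2-SVP in the gas phase. The computed value for the third level is a barrier of 22.4 kcal/mol in electronic energy above the reactant at its lowest located minimum at M06-2X/def2-TZVP//B3LYP-D3(BJ)/def2-SVP in the gas phase.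

The other end of the path remains, the isomer `COc1ccccc1C(=O)O/C(C)=C\C=O` set against `COc1ccccc1C(=O)O/C=C\C(C)=O`. For this pair the calculation has a reaction energy of 2.9 kcal/mol in electronic energy between the separate, relaxed molecules of the two sides at B3LYP-D3(BJ)/def2-SVP in the gas phase. With the basis set exchanged, the pair stands at a reaction energy of 2.8 kcal/mol in electronic energy between the separate, relaxed molecules of the two sides at B3LYP-D3(BJ)/6-31G(d)//B3LYP-D3(BJ)/def2-SVP in the gas phase. Next in line comes a reaction energy of 2.8 kcal/mol in electronic energy between the separate, relaxed molecules of the two sides at B3LYP/6-31G(d)//B3LYP-D3(BJ)/def2-SVP in the gas phase. The computed value for the third level is a reaction energy of 3.2 kcal/mol in electronic energy between the separate, relaxed molecules of the two sides at M06-2X/def2-TZVP//B3LYP-D3(BJ)/def2-SVP in the gas phase.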